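The first partner, `[CH2:3]=[N+:1]=[N-:7]`, is a chain of three heavy atoms: the methylene carbon C3, the central nitrogen N1 with a formal positive charge, and the terminal nitrogen N7 with a formal negative charge. The second partner, `CC/[CH:6]=[CH:8]/C=O`, holds a carbon-carbon double bond between C6 and C8. C6 bears an ethyl group, and C8 bears the aldehyde group. The two substituents stand trans across the double bond as drawn.

The product is `CC[C@@H:6]1[CH2:3][N:1]=[N:7][C@H:8]1C=O`, a ring of five atoms as drawn. To reach it, C3-C6 forms and N7-C8 forms. C6-C8 drops to a single bond, and so does C3-N1. The ethyl group and the aldehyde group end up on neighbouring ring carbons.

Several things are open. How high does the energy stand at the top of the path? Where along the bond changes does the top lie? Do the two new bonds grow side by side, or does one run in front of the other?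

Two conventions are needed to follow the path. On energies, what follows is electronic energy at B3LYP-D3(BJ)/def2-SVP in the gas phase wherever nothing else is named, with each barrier counted from the complex of the two partners. On the bonds, the bond orders are of Wiberg's kind, in the IAO basis and the charges are IAO charges.

Where do the four ends stand on the climb, with C3 facing C6 and N7 facing C8? The place to look is the pair of gaps that must close. In the calculation, 25% into the stretch of the path in which the bonds change, the electronic energy at B3LYP-D3(BJ)/def2-SVP in the gas phase stands at 10.8 kcal/mol above the complex of the two partners; C3-C6 is 2.25 Å long (bond order 0.27), N7-C8 is 2.61 Å long (0.12).

Where is the top of the path? According to the computed profile, the transition state comes at 33% of the stretch of the path in which the bonds change. The reacting atoms there form a ring of five atoms, with the aldehyde's carbonyl group s-cis to the reacting C6-C8 double bond.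

How high is that top? The path's own profile shows a barrier in electronic energy above the complex of the two partners at B3LYP-D3(BJ)/def2-SVP in the gas phase that comes to 11.8 kcal/mol. Energies recomputed on the same geometries yield a barrier in electronic energy above the complex of the two partners at ωB97M-V/def2-TZVP//B3LYP-D3(BJ)/def2-SVP in the gas phase that comes to 13.7 kcal/mol.

What of the sequence of the two new bonds? Each bond has a point at which its change is at the midway mark, and these two marks can be set side by side. For the carbon-carbon bond, C3-C6 reaches half of its change at 38% of the stretch of the path in which the bonds change. For the nitrogen-carbon bond, N7-C8 reaches half of its change at 63% of that stretch. As for the order, along the path N7-C8 lags behind C3-C6.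

Does the path pause anywhere between the two closures? On its shape, the path runs in one stage.

What remains is the product end, where the ring of the drawn product is to be recognised. The things to look at are again the two new bonds, now on the far side of the top, and the energy relative to the starting complex. Close to the end, 98% into the stretch of the path in which the bonds change, the electronic energy at B3LYP-D3(BJ)/def2-SVP in the gas phase stands at 19.1 kcal/mol below the complex of the two partners; C3-C6 is 1.55 Å long (bond order 0.97), N7-C8 is 1.64 Å long (0.86).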